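`C/[N+:9]([CH2-:2])=[CH:7]/[C:6](C)=O.FC(F)(F)[CH:4]=[CH2:1]`

What happens to this ring closure when the trifluoromethyl group on C4 is replaced by a methylseleno group?

Let us start with the drawings. The ylide is `[CH2-:2]/[N+:9](C)=[CH:7]\[C:6](C)=O`, the same in both reactions. N9 carries a methylene end, C2, and a methine carbon, C7, which bears the acetyl group. The alkene is `[CH2:1]=[CH:4]C(F)(F)F` in one member and `[CH2:1]=[CH:4][Se]C` in the other. In both alkenes C1 is a bare methylene end. The group that varies sits on C4, an atom that gains a bond. C7-C4 forms, and C2-C1 forms.

From the structures alone, the forecaster reasoned that the ylide would be the electron-rich partner and that C2 would be its nucleophilic end. For the trifluoromethyl group the forecaster expected an alkene depleted by induction, with C1 as the electrophilic site and a well matched C2-C1 bond. For the methylseleno group the forecaster expected selenium to donate its lone pair into the double bond. It reasoned that C1 would then be nucleophilic and mismatched with C2. The forecaster concluded that the methylseleno member would have the higher barrier and that a clear gap would separate the two.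

Energies are given in electronic energy at ωB97M-V/def2-TZVP//B3LYP-D3(BJ)/def2-SVP in the gas phase, unless something else is named, and a barrier is counted from the separated molecules. The members are compared by their exo transition states, and the endo ones are left out. The blind forecast that the trifluoromethyl member would have the lower barrier holds: the barrier in electronic energy above the separated molecules at ωB97M-V/def2-TZVP//B3LYP-D3(BJ)/def2-SVP in the gas phase for the methylseleno member, 5.4 kcal/mol, is higher than that for the trifluoromethyl member, 3.7 kcal/mol. On the size of the gap, the blind forecast of 4.0 kcal/mol for the gap by which the trifluoromethyl member would lie below the other, both barriers taken in electronic energy above the separated molecules at ωB97M-V/def2-TZVP//B3LYP-D3(BJ)/def2-SVP in the gas phase, came out 2.3 kcal/mol too large. In the calculation, the barrier in electronic energy above the separated molecules at ωB97M-V/def2-TZVP//B3LYP-D3(BJ)/def2-SVP in the gas phase of the methylseleno member lies 1.7 kcal/mol above that of the trifluoromethyl member.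

Now let us turn to the transition states. The bond orders are of Wiberg's kind, in the IAO basis and the charges are IAO charges, at B3LYP-D3(BJ)/def2-SVP. The transition state is early in both members, and the two members are about the same in the mean share of their change in bond order that the two forming bonds have made and the charge on C1, all at the transition state.

The group stands on C4. The next bond to ask about is C7-C4, with C2-C1 beside it. For the methylseleno member, at the transition state of the methylseleno member, C2-C1 is further along than C7-C4. How evenly do the two bonds change? Here the calculation finds that the synchronicity at the transition state of the trifluoromethyl member, 0.80, is larger than that at the transition state of the methylseleno member, 0.55.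

What about the charges? Take the atom that carries the group: the charge on C4 at the transition state of the methylseleno member, -0.30 e, is more negative than that at the transition state of the trifluoromethyl member, -0.23 e. At its new bonding partner, the charge on C7 at the transition state of the methylseleno member, -0.22 e, is more negative than that at the transition state of the trifluoromethyl member, -0.18 e.

Now look at where the step ends. For the finished ring, the reaction energy in electronic energy between the separate, relaxed molecules of the two sides at ωB97M-V/def2-TZVP//B3LYP-D3(BJ)/def2-SVP in the gas phase for the methylseleno member, -56.4 kcal/mol, is higher than that for the trifluoromethyl member, -57.8 kcal/mol.

Finally, the barrier in electronic energy above the separated molecules at B3LYP-D3(BJ)/def2-SVP in the gas phase for the trifluoromethyl member, -1.6 kcal/mol, and that for the methylseleno member, -1.2 kcal/mol, are about the same.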